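The bonds to be made and changed are carried by the labels in `C/[N:5]=[N+:8](\C)[N-:2]C.C[CH:7]=[CH2:6]>>C[N:5]1[N:8](C)[N:2](C)[C@@H:7](C)[CH2:6]1`. As drawn, from left to right, this step is a 1,3-dipolar cycloaddition of an azimine to an alkene. N5-C6 and N2-C7 are the two bonds that have to be made. The left-hand molecule, `C/[N:5]=[N+:8](\C)[N-:2]C`, is an open chain of three nitrogens, N5, N8 and N2, and each of the three bears one methyl group. N8 stands in the middle of the chain and carries the formal positive charge. N2, at one end, carries the formal negative charge. N5, at the other end, has no formal charge and is joined to N8 by a double bond. N8-N2 is drawn as a single bond on both sides of the reaction. The partner, `C[CH:7]=[CH2:6]`, is propene. C6 is the methylene end of its double bond, with two hydrogens, and C7 is the other end, with one hydrogen and the methyl group. The two ends of the nitrogen chain are the atoms that take up carbon: N5 bonds to C6, the end with no methyl group, and N2 bonds to C7, the end that has one. N5-N8 drops to a single bond. C6-C7 drops to a single bond. At the saddle point the reacting atoms N5, N8, N2, C7 and C6 form a ring of five atoms, and the transition state is endo. New in the product, `C[C@H:7]1[CH2:6][N:5](C)[N:8](C)[N:2]1C`, is a saturated five-membered ring of three nitrogens and two carbons, with no formal charge left on any nitrogen and with C7 now a stereocentre as drawn. Gas phase, electronic energies, barriers from the separated molecules; the geometries come from B3LYP-D3(BJ)/def2-SVP. From M06-2X/def2-TZVP to ωB97M-V/def2-TZVP this step's barrier goes from 20.4 kcal/mol to 20.6 kcal/mol: by +0.2 kcal/mol. Eight of ten of the 162 steps of its class computed alike show a move between -1.4 kcal/mol and +0.2 kcal/mol, with a median of -0.6 kcal/mol: this step lies at the upper edge of that span. In eight of ten or more of these steps the class's median, added to the barrier at M06-2X/def2-TZVP, gave the barrier at ωB97M-V/def2-TZVP to within 0.8 kcal/mol: on a next step of the class computed alike allow for that much. On this step itself 20.4 kcal/mol with the median added gives 19.8 kcal/mol, 0.8 kcal/mol from the 20.6 kcal/mol at ωB97M-V/def2-TZVP: within that allowance; taken as it is, the barrier at M06-2X/def2-TZVP misses that at ωB97M-V/def2-TZVP by 0.2 kcal/mol; this step is itself among the 162 steps counted.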